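Question: in the step `Fc1ccccc1[C:8]#[N+:7][S-:6].CS[C:3]#[CH:1]>>CS[c:3]1[s:6][n:7][c:8](-c2ccccc2F)[cH:1]1`, which atoms are joined, and what margin belongs on a further step of its kind?

Answer: C8 of `Fc1ccccc1[C:8]#[N+:7][S-:6]` carries an ortho-fluorophenyl group and a triple bond to N7, and N7, with a formal positive charge, carries S6, with a formal negative charge. In the other reactant, `[CH:1]#[C:3]SC`, a triple bond joins C3 and C1; C3 carries a methylthio group, and C1 carries one hydrogen. The step drawn here, read from left to right, is a 1,3-dipolar cycloaddition of a nitrile sulfide to an alkyne. The product is `CS[c:3]1[cH:1][c:8](-c2ccccc2F)[n:7][s:6]1`, one neutral molecule with a five-membered ring that holds sulfur and nitrogen side by side. Two bonds form. C8-C1 forms between the carbon that bears the fluorophenyl group and the carbon that bears the hydrogen. S6-C3 forms between the negatively charged sulfur and the carbon that bears the methylthio group. C8-N7 and C1-C3, each drawn triple on the left, are ring bonds on the right, and no bond drawn on the left is gone. The formal charges of N7 and S6 are absent from the product. In the ring, C1 stands between C3 and C8, with the methylthio group next to the ring sulfur and the fluorophenyl group next to the ring nitrogen.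

The geometries come from B3LYP-D3(BJ)/def2-SVP and stay the same at both levels; by reaction energy is meant the difference between the separate, relaxed molecules of the two sides; electronic energies in the gas phase are used throughout. From B3LYP-D3(BJ)/def2-SVP to ωB97M-V/def2-TZVP this step's reaction energy goes from -82.5 kcal/mol to -87.8 kcal/mol, a shift of -5.3 kcal/mol. In this class, with 396 steps counted, the median shift is -6.5 kcal/mol and eight of ten fall between -8.3 kcal/mol and -4.7 kcal/mol; this step is among those counted and lies inside that span. On a further step of the class, the class's rule gives that step's reaction energy at ωB97M-V/def2-TZVP as the one at B3LYP-D3(BJ)/def2-SVP less 6.5 kcal/mol, with a margin of 1.8 kcal/mol (how far that span reaches from its median); what the margin covers is the shift's spread among the counted steps, not the error of either level. Worked on this step, -82.5 kcal/mol less 6.5 kcal/mol makes -89.0 kcal/mol; the calculation at ωB97M-V/def2-TZVP has -87.8 kcal/mol; the difference, 1.2 kcal/mol, is inside the margin.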